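Notes on one step: `COC(=O)c1ccc([S@@:5](=[O:1])[S:2][CH3:7])cc1>>COC(=O)c1ccc([S:5][OH:1])cc1.[S:2]=[CH2:7]`.

The forecaster thought of the sulfinyl oxygen O1 reaching across to H7 on the methyl carbon C7. The step drawn here, read from left to right, is a syn elimination of a thiosulfinate over five centres, giving a thiocarbonyl compound and a sulfenic acid. In the drawing, S5 bears O1, S2 and the aryl ring with its para ester group, and S2 bears the methyl carbon C7. H7-O1 forms, H7-C7 and S2-S5 break, C7-S2 rises to a double bond, and O1-S5 drops to a single bond.

On the barrier, the forecaster argued that a long and weak S2-S5 bond should make the step easier. It reasoned that O1 should serve as a good internal base. Against that, it mistook the methyl group for an unactivated one and so expected H7-C7 to be strong and unpolarized, though the adjacent sulfur somewhat weakens and acidifies that bond. The thiocarbonyl product should also get no help from conjugation. The forecaster thought the aryl ring with its ester group should help only modestly. The forecaster concluded that these factors should fix its barrier figure.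

On the geometry, the forecaster expected the hydrogen transfer to be partway along at the transition state. H7-O1 should then still be clearly stretched compared with the product. It expected S2-S5 to stretch considerably because the soft sulfur atoms should separate easily. The forecaster pictured bond-making and bond-breaking both partly developed, so it expected a central transition state.

Now the calculation. The saddle point carries a single imaginary frequency of 1244i cm-1. A look at the motion in that mode: of the stretching of the three forming and breaking bonds in the imaginary mode, H7-C7 makes up 52%. Of the stretching of the three forming and breaking bonds in the imaginary mode, S2-S5 makes up 0%.

The bond losing the hydrogen comes next, with H7-C7 at 1.10 Å at the reactant end of the path and H7-C7 at 1.41 Å at the transition state. For the new bond to oxygen, the optimised structure has H7-O1 at 1.20 Å, against H7-O1 at 0.99 Å at the product end of the path. The blind forecast of 1.30 Å for H7-O1 at the transition state turned out 0.10 Å too long, which counts as a hit.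

The bond between the two sulfurs has S2-S5 at 2.21 Å at the reactant end of the path and S2-S5 at 2.60 Å at the transition state. The forecast of 2.70 Å for S2-S5 turned out 0.10 Å too long, which counts as a hit. One more piece of geometry worth keeping is an angle H7-C7-S2-S5 of -3° at the transition state.

Before any bond orders, a convention: the bond orders are of Wiberg's kind, in the IAO basis and the charges are IAO charges, at B3LYP-D3(BJ)/def2-SVP. The transition state has an H7-O1 bond order of 0.48 at the transition state, an H7-C7 bond order of 0.41 and an S2-S5 bond order of 0.39. Between C7 and S2 the calculation has a C7-S2 bond order of 1.42.

How far has each bond come? H7-O1 has made 58% of its change in bond order, H7-C7 has made 60% of its change in bond order, and S2-S5 has made 56% of its change in bond order. The computed structure also has a synchronicity of 0.98 at the transition state. On average the three forming and breaking bonds stand at 58% of their change in bond order at the transition state. The blind forecast that the transition state would be central holds: the transition state is central. Along the path the bonds change in one stage.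

Charges, atom by atom, for the sulfur that keeps the ring: the calculation has S5 with a charge of 0.97 e at the reactant end of the path and S5 with a charge of 0.70 e at the transition state. The oxygen has O1 with a charge of -0.81 e at the reactant end of the path and O1 with a charge of -0.64 e at the transition state. The migrating hydrogen has H7 with a charge of 0.16 e at the reactant end of the path and H7 with a charge of 0.25 e at the transition state.

Energies now. Energies are given in enthalpy at ωB97M-V/def2-TZVP//B3LYP-D3(BJ)/def2-SVP in the gas phase and a barrier is counted from the reactant at its lowest located minimum, unless something else is named. The overall change is a reaction energy that comes to 23.3 kcal/mol in enthalpy between the separate, relaxed molecules of the two sides at ωB97M-V/def2-TZVP//B3LYP-D3(BJ)/def2-SVP in the gas phase. For the climb itself, level after level on the same structures (the saddle point and the minima on both sides, from B3LYP-D3(BJ)/def2-SVP), the barrier in enthalpy above the reactant at its lowest located minimum in the gas phase reads 14.0 kcal/mol at B3LYP-D3(BJ)/def2-SVP, 18.6 kcal/mol at B3LYP-D3(BJ)/6-31G(d), 18.2 kcal/mol at M06-2X/6-311+G(d,p), 14.8 kcal/mol at PBE0-D3(BJ)/def2-SVP and 25.8 kcal/mol at ωB97M-V/def2-TZVP. The blind forecast of 30.0 kcal/mol for the barrier in enthalpy above the reactant at its lowest located minimum at ωB97M-V/def2-TZVP//B3LYP-D3(BJ)/def2-SVP in the gas phase turned out 4.2 kcal/mol too high.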